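What sits on the atoms that react? Take one member as drawn before trusting any idea about it: `F[C:7]([CH:5]=[CH2:2])=[CH2:6].CC/[CH:4]=[N:8]/C>>CC[C@@H:4]1[CH2:2][CH:5]=[C:7](F)[CH2:6][N:8]1C`. The diene `[CH2:2]=[CH:5][C:7](=[CH2:6])F` ends in two methylene carbons, C2 and C6, with C5 and C7 between them. The fluorine sits on C7, and C7 is bonded directly to C6, while C5 bears a hydrogen. The imine `CC/[CH:4]=[N:8]/C` has an ethyl group on C4 and a methyl group on N8.

Which bonds have to change? Reading the two sides of the drawing against each other, C2-C4 forms and C6-N8 forms. C4-N8 drops to a single bond. C2-C5 drops to a single bond, C7-C6 drops to a single bond, and C5-C7 rises to a double bond. The product `CC[C@@H:4]1[CH2:2][CH:5]=[C:7](F)[CH2:6][N:8]1C` is a six-membered ring that holds N8, with the fluorine still on C7. At the transition state the reacting atoms form a ring of six atoms in all four members.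

What differs, then? Only the group on C7. Beside the fluoro member stand the chloro member `[CH2:2]=[CH:5][C:7](=[CH2:6])Cl`, the methyl member `[CH2:2]=[CH:5][C:7](=[CH2:6])C` and the methoxy member `[CH2:2]=[CH:5][C:7](=[CH2:6])OC`, each with the same imine. As drawn, they fall into groups by the atom bonded to C7: a halogen in the fluoro and chloro members, a carbon in the methyl member, an oxygen in the methoxy member. C7 itself takes no new bond to the imine, yet it is bonded to C6, the carbon that bonds to N8. Whatever the group does, it does from that position.

What could one say from these drawings alone? The forecaster reasoned that the diene would supply the electrons and that the imine would receive them. It reasoned that a group enriching the diene ends should ease the climb. The forecaster expected that the methoxy group would give the lowest barrier by a clear margin, because its lone pairs should feed the diene. The forecaster thought that the methyl group would come next as a mild donor. Both halogens were expected to donate through lone pairs and to withdraw through the bond to C7. The forecaster judged that chlorine would stand third, with weaker donation than oxygen and a moderate pull. The forecaster judged that fluorine would give the highest barrier of the four, because it should pull hardest and drain the diene ends.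

That is an argument, and an argument needs testing against heights. What does the calculation say about the four climbs? Energies are given in electronic energy at ωB97M-V/def2-TZVP//B3LYP-D3(BJ)/def2-SVP in the gas phase and a barrier is counted from the separated molecules, unless something else is named. The members are compared by their endo transition states, and the exo ones are left out. The blind forecast that the barriers would rise in the order the methoxy member, the methyl member, the chloro member and the fluoro member does not hold: in rising order of the barrier in electronic energy above the separated molecules at ωB97M-V/def2-TZVP//B3LYP-D3(BJ)/def2-SVP in the gas phase: the chloro member, 27.4 kcal/mol; the methyl member, 29.2 kcal/mol; the fluoro member, 30.4 kcal/mol; the methoxy member, 32.6 kcal/mol. Across the series the calculation gives a range of 5.2 kcal/mol between the lowest and the highest value of the barrier in electronic energy above the separated molecules at ωB97M-V/def2-TZVP//B3LYP-D3(BJ)/def2-SVP in the gas phase in the series.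

A sceptic now wants a second quantity to hold beside the barrier, and only one at a time. Does the reaction energy go along with the barrier here? In rising order of the reaction energy in electronic energy between the separate, relaxed molecules of the two sides at ωB97M-V/def2-TZVP//B3LYP-D3(BJ)/def2-SVP in the gas phase: the chloro member, -33.7 kcal/mol; the methyl member, -32.3 kcal/mol, and the methoxy member, -32.0 kcal/mol, and the fluoro member, -31.7 kcal/mol, about the same.

The next questions concern the saddle point itself, and they need two definitions. The bond orders are of Wiberg's kind, in the IAO basis and the charges are IAO charges, at B3LYP-D3(BJ)/def2-SVP.

How far have the forming bonds come when the top of the climb is reached? On average the two forming bonds stand at 41% of their change in bond order at the transition state of the fluoro member, and the transition state of the fluoro member is central. Turning to chlorine on C7, on average the two forming bonds stand at 41% of their change in bond order at the transition state of the chloro member, and the transition state of the chloro member is central. With the methyl group in that place, on average the two forming bonds stand at 39% of their change in bond order at the transition state of the methyl member, and the transition state of the methyl member is early. In the methoxy case, on average the two forming bonds stand at 43% of their change in bond order at the transition state of the methoxy member, and the transition state of the methoxy member is central.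

An average can hide two bonds that differ, so how evenly do they change? With fluorine on C7 the calculation gives a synchronicity of 0.98 at the transition state of the fluoro member, and C6-N8 and C2-C4 are about equally far along at the transition state of the fluoro member. The methyl case shows a synchronicity of 0.96 at the transition state of the methyl member, and C6-N8 and C2-C4 are about equally far along at the transition state of the methyl member. The methoxy case shows a synchronicity of 0.96 at the transition state of the methoxy member, and at the transition state of the methoxy member, C2-C4 and C6-N8 are about equally far along. For chlorine the value is a synchronicity of 0.91 at the transition state of the chloro member.

That leaves the charges, which have to be asked about atom by atom. What does C2, the methylene end that bonds to C4, carry? It bears a charge of -0.31 e on C2 at the transition state of the chloro member, a charge of -0.30 e on C2 at the transition state of the methyl member and a charge of -0.29 e on C2 at the transition state of the fluoro member. The methoxy case has a charge of -0.29 e on C2 at the transition state of the methoxy member on the same atom. And N8, the nitrogen of the imine? There the calculation has a charge of -0.25 e on N8 at the transition state of the chloro member, a charge of -0.26 e on N8 at the transition state of the fluoro member and a charge of -0.27 e on N8 at the transition state of the methyl member. The methoxy case has a charge of -0.28 e on N8 at the transition state of the methoxy member there.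

What of C6, the methylene end bonded to the carbon that bears the varied group? In rising order of the charge on C6 at the transition state: the methoxy member, -0.26 e; the fluoro member, -0.23 e; the chloro member, -0.20 e, and the methyl member, -0.20 e, about the same. Does that charge go along with the barrier?

Among the four members, in every pair that differs in both, the lower barrier in electronic energy above the separated molecules at ωB97M-V/def2-TZVP//B3LYP-D3(BJ)/def2-SVP in the gas phase goes with the less negative charge on C6 at the transition state; in one further pair the barrier differs though that charge does not.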